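How far along its path does the saddle point of `CCC[C@H:5]1[CH2:8][C:3](=O)[O:6]1>>CCC[CH:5]=[CH2:8].O=[C:3]=[O:6]` lie, and where does that place this step among others of its class?

Two bonds have to be broken, C8-C3 and C5-O6, and two bonds that stay in place change their order: C8-C5 rises to a double bond and O6-C3 rises to a double bond. The step drawn here, read from left to right, is a loss of carbon dioxide from a beta-lactone ([2+2] cycloreversion to an alkene).

The reactant, `CCC[C@H:5]1[CH2:8][C:3](=O)[O:6]1`, is a cyclic ester. Its ring has four members, three carbons and one oxygen. Going round the ring, C5 is joined to C8, C8 to C3, C3 to O6, and O6 back to C5. C3 is the carbonyl carbon: it carries a doubly bonded oxygen that bears no label, and its two ring neighbours are the ring oxygen O6 and the methylene carbon C8. C8 is a plain methylene group with two hydrogens and no substituent, and it stands between C5 and the carbonyl carbon. C5 is the one stereocentre of the molecule: it carries one hydrogen and a propyl chain, and it is bonded to O6 and to C8. The propyl chain is the one carbon substituent on the ring, and none of its bonds stands among those that change.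

The two bonds that break lie opposite each other in the sequence of ring bonds, and so do the two bonds that stay. Breaking C8-C3 parts the methylene carbon from the carbonyl carbon, and breaking C5-O6 parts the ring oxygen from the carbon that holds the chain. One molecule therefore gives two. C5 and C8 stay bonded and make up `CCC[CH:5]=[CH2:8]`, a terminal alkene in which C5 keeps its hydrogen and its propyl chain and C8 is the methylene end. C3 and O6 stay bonded and, with the unlabelled oxygen, make up `O=[C:3]=[O:6]`, in which C3 has a double bond to each of its two oxygens.

Counted from the minimum at the reactant end of the path, the energies are electronic, at B3LYP-D3(BJ)/def2-SVP in the gas phase; how far a bond has come is measured by the share made of its change in Wiberg bond order from end to end of the path. The barrier comes to 36.0 kcal/mol, the reaction energy to -10.4 kcal/mol. At the saddle point C8-C3 measures 1.79 Å (bond order 0.56) and C5-O6 measures 2.16 Å (bond order 0.20). 60%: so far, on the mean, the two breaking bonds have come at the saddle point; over 142 steps of the class, computed alike, the median is 59%, and the middle eight tenths run from 57% to 60%: this step lies at the upper edge of that span. Halved at the median of their reaction energies, -14.7 kcal/mol, these steps show a median of 59% at the saddle points of the more downhill half and of 59% in the other half: in this class the two halves do not part clearly; this step is of the less downhill half. From class to class: of the 87 classes computed alike, the third whose median reaction energies are the most downhill (-107.9 kcal/mol to -31.5 kcal/mol) has its classes' saddle points at a median of 27%, the middle third 39%, the third at the uphill end (-9.5 kcal/mol to +39.7 kcal/mol) 51%; this step's class, at -14.7 kcal/mol, is of the middle third; for related steps textbooks know this direction, the more downhill the earlier the saddle point, as the Hammond postulate. Over the steps of this step's class the bond in C8-C3's place is the further along at the saddle point in 0 of every 100, the one in C5-O6's place in 98; in 2 the two are level or no call can be made; in this step C5-O6 is the further along.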